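`N#[C:1][C@H:8](N)[C:2](O)=[O:5]`

As drawn, the reactant carries four groups on one stereogenic carbon, C8: a hydrogen, an amino group, a cyano group whose carbon is C1, and a carboxylic acid group whose carbon is C2, with O5 as its carbonyl oxygen and a hydroxyl group also on C2: `N#[C:1][C@H:8](N)[C:2](O)=[O:5]>>N#[C:1][O:5]/[C:2](O)=[CH:8]\N`. The bonds that change in this step: a carbon-oxygen bond forms, a carbon-carbon bond breaks, a carbon-carbon single bond becomes a double bond and a carbon-oxygen double bond becomes a single bond; the members of its class, steps that start from one molecule, drawn from two public data sets and recomputed here, share this pattern. Of a structure only the changing bonds, and which of them have an atom in common, decide on membership; 10 non-hydrogen atoms is the largest member's size. The reactant is a single open-chain molecule in which the four reacting atoms lie along the chain C1, C8, C2, O5, with C8 joined to both C1 and C2. Neither molecule contains a ring as drawn. C8-C1 breaks, which separates the cyano group from the stereogenic carbon. C1-O5 forms, and this new bond joins the cyano carbon to the carbonyl oxygen of the acid group. C8-C2 rises to a double bond, and C2-O5 drops to a single bond. At the saddle point, C1, C8, C2 and O5 form a ring of four atoms. The product is an alkene: C2 now bears the hydroxyl group and O5, C8 bears the amino group and one hydrogen, and O5 links C2 to the cyano group. C8 is no longer a stereocentre. In this class one molecule passes through the saddle point; its barriers here are measured from the minimum at the reactant end of the path, at B3LYP-D3(BJ)/def2-SVP, gas phase, on that level's own geometries and harmonic frequencies. To the electronic barrier is added the change in zero-point energy, the energy that a molecule's vibrations keep even at absolute zero. This step has an electronic barrier of 98.0 kcal/mol; with zero-point energy it stands at 96.1 kcal/mol: a correction of -1.9 kcal/mol. Four in five of 244 counted steps of the class show a correction from -3.3 kcal/mol to -1.3 kcal/mol, median -2.4 kcal/mol; this step's correction lies inside that range. A margin of 1.1 kcal/mol around the electronic barrier less 2.4 kcal/mol took in at least four in five of these steps: keep it for a further step. For this step the median correction gives 95.6 kcal/mol, the computed barrier 96.1 kcal/mol: a gap of 0.5 kcal/mol, inside the margin.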